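The bonds to be made and broken are named by the atom labels of this reaction: `C[N:9]=[CH2:3].C/N=[CH:4]\[CH3:2]>>CN=[C:4]=[CH2:2].C[NH:9][CH3:3]`. A class here gathers steps in which the same bonds change; in this step a carbon-hydrogen bond forms, a hydrogen-nitrogen bond forms, two carbon-hydrogen bonds break, a carbon-carbon single bond becomes a double bond and a carbon-nitrogen double bond becomes a single bond; its fellow members are steps that start from two molecules, from a public data set, recomputed here. Of a structure only the changing bonds, and which of them have an atom in common, decide on membership; 9 non-hydrogen atoms is the largest member's size. One molecule, `[CH2:3]=[N:9]C`, is an imine in which N9 carries a methyl group and is double-bonded to C3, a methylene end. The other, `[CH3:2]/[CH:4]=N\C`, is also an imine. Its C4 carries H4 and is double-bonded to a nitrogen that bears a methyl group, and its C2 is a methyl carbon, with H2 as one of its three hydrogens. Two hydrogens change hands. C2-H2 breaks and C3-H2 forms, which puts H2 on the methylene carbon. C4-H4 breaks and N9-H4 forms, which puts H4 on the nitrogen. C3-N9 drops to a single bond, and C2-C4 rises to a double bond. At the saddle point the reacting atoms C2, H2, C3, N9, H4 and C4 form a ring of six atoms. In the product `[CH2:2]=[C:4]=NC`, C4 stands between two double bonds and bears no hydrogen. In the product `CNC`, the nitrogen bears one hydrogen and two methyl groups. In this class two molecules meet at the saddle point; level, geometries and harmonic frequencies: B3LYP-D3(BJ)/def2-SVP, gas phase; both barriers count from the separated molecules. Vibrations keep half a quantum each even at absolute zero: the zero-point energy; its change on the way to the saddle point goes into the barrier. In electronic energy the barrier is 52.0 kcal/mol, with zero-point energy 49.0 kcal/mol: this step's correction comes to -3.0 kcal/mol. 43 of this class's steps give a median correction of -3.1 kcal/mol; their middle four fifths span -3.8 kcal/mol to -2.5 kcal/mol; the step told here lies inside that range. With 3.1 kcal/mol taken off, the electronic barrier met the barrier with zero-point energy within 0.7 kcal/mol in at least four of five counted steps; the same serves for a further step of the class. What the median correction gives here, 48.9 kcal/mol, misses the computed 49.0 kcal/mol by 0.1 kcal/mol: inside the margin.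

How often such an estimate holds was counted on some computed cases of the class; for further cases it may hold less often.

This step's electronic barrier is better taken from ωB97M-V/def2-TZVP, which on the same geometries gives 62.8 kcal/mol.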